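As drawn, the diene `C1CC1[C:7]([CH:2]=[CH2:6])=[CH2:5]` carries a cyclopropyl group on the inner carbon C7, while its two ends, C5 and C6, are plain methylene groups. The dienophile `O=C[C:3](Br)=[CH2:9]` bears both a bromine atom and an aldehyde group on C3, and C9 is an unsubstituted methylene end. In the step, C6-C9 forms and C5-C3 forms. C2-C7 rises to a double bond, while C2-C6, C5-C7 and C3-C9 drop to single bonds. The product is a cyclohexene, `O=C[C@@]1(Br)CCC=C(C2CC2)C1`, in which the carbon with bromine and aldehyde has become quaternary. The reacting atoms form a ring of six at the transition state, which is endo.

The forecaster reasoned that aldehyde and bromine should both make the dienophile more reactive, and that the cyclopropyl group should help the diene as a mild donor. It reasoned that joining C5 to the substituted C3 would be the poorer pairing of the termini, and that little room would be left around C3. The forecaster concluded that the barrier should lie somewhat above that of a simple acrolein addition. For the reaction energy the forecaster argued that trading two pi bonds for two sigma bonds should release much energy, and that the new quaternary carbon should take a little of it back.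

One convention comes before any value: energies are given in electronic energy at ωB97M-V/def2-TZVP//B3LYP-D3(BJ)/def2-SVP in the gas phase, unless something else is named, and a barrier is counted from the separated molecules. For this saddle point the calculation finds a 14.7 kcal/mol barrier in electronic energy above the separated molecules at ωB97M-V/def2-TZVP//B3LYP-D3(BJ)/def2-SVP in the gas phase. On the height of the climb, the blind forecast of 18.0 kcal/mol for the barrier in electronic energy above the separated molecules at ωB97M-V/def2-TZVP//B3LYP-D3(BJ)/def2-SVP in the gas phase lies 3.3 kcal/mol over the calculated value. The step as a whole has a -50.1 kcal/mol reaction energy in electronic energy between the separate, relaxed molecules of the two sides at ωB97M-V/def2-TZVP//B3LYP-D3(BJ)/def2-SVP in the gas phase. The blind forecast of -36.0 kcal/mol for the reaction energy in electronic energy between the separate, relaxed molecules of the two sides at ωB97M-V/def2-TZVP//B3LYP-D3(BJ)/def2-SVP in the gas phase lies 14.1 kcal/mol over the calculated value.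

The same saddle point can be quoted in other kinds of energy. Zero-point energy is the vibrational energy that a molecule keeps even in its lowest vibrational state. With it included, the result is a 16.3 kcal/mol barrier in electronic energy with zero-point energy above the separated molecules at ωB97M-V/def2-TZVP//B3LYP-D3(BJ)/def2-SVP in the gas phase. The next kind is enthalpy, with a 15.7 kcal/mol barrier in enthalpy above the separated molecules at ωB97M-V/def2-TZVP//B3LYP-D3(BJ)/def2-SVP in the gas phase. Free energy comes next, as a 29.3 kcal/mol barrier in free energy (harmonic, 1 atm) above the separated molecules at ωB97M-V/def2-TZVP//B3LYP-D3(BJ)/def2-SVP in the gas phase. A different treatment of the low modes leads to a 30.2 kcal/mol barrier in free energy (low modes after Grimme, 1 atm) above the separated molecules at ωB97M-V/def2-TZVP//B3LYP-D3(BJ)/def2-SVP in the gas phase. Changing the standard state as well leaves a 28.3 kcal/mol barrier in free energy (low modes after Grimme, 1 M) above the separated molecules at ωB97M-V/def2-TZVP//B3LYP-D3(BJ)/def2-SVP in the gas phase.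

There remains the starting point of the count. The two partners can form a complex ahead of the saddle point, and from that zero the computed value is a 17.0 kcal/mol barrier in electronic energy above the complex of the two partners at ωB97M-V/def2-TZVP//B3LYP-D3(BJ)/def2-SVP in the gas phase.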